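What sits on the reacting atoms, if you read the drawing alone? Look at the alkene `NC(=O)[CH:2]=[CH2:3]`: C2 carries one hydrogen and the amide group, bonded through its carbonyl carbon, while C3 is a methylene end. Now look at the peracid `C1CCC([C:4](=[O:10])[O:5][OH:9])C1`, which carries a five-membered carbon ring on its carbonyl carbon. At C4 you find the carbonyl oxygen O10 and the oxygen O5, and O5 is bonded on to O9, which carries H9. Here is the whole step: `NC(=O)[CH:2]=[CH2:3].C1CCC([C:4](=[O:10])[O:5][OH:9])C1>>NC(=O)[C@@H:2]1[CH2:3][O:9]1.C1CCC([C:4]([OH:10])=[O:5])C1`. The step drawn here, read from left to right, is an epoxidation of an alkene by a peracid (the Prilezhaev reaction).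

What is new on the product side? The epoxide `NC(=O)[C@@H:2]1[CH2:3][O:9]1` holds a three-membered ring of two carbons and one oxygen. C3-O9 and C2-O9 are its new bonds, and C3-C2 drops to a single bond. As drawn, C2 is a stereocentre with one defined configuration. And what is gone? O9-O5 breaks, and O9 passes to the two alkene carbons. O9-H9 breaks too, and H9 passes to O10, where H9-O10 is a new bond. The second product, `[O:5]=[C:4]([OH:10])C1CCCC1`, is a carboxylic acid: C4-O10 drops to a single bond, and O5-C4 rises to a double bond.

Electronic energies in the gas phase are used throughout; a reaction energy is the difference between the separate, relaxed molecules of the two sides; the geometries come from B3LYP-D3(BJ)/def2-SVP and stay the same at both levels. This step's reaction energy is -47.8 kcal/mol at B3LYP-D3(BJ)/def2-SVP and -49.6 kcal/mol at ωB97M-V/def2-TZVP, a shift of -1.8 kcal/mol. For this class (503 counted steps), the shift has its median at -2.0 kcal/mol; -2.8 kcal/mol to -1.4 kcal/mol holds eight of ten; this step is among those counted and lies inside that span. On a further step of the class, take 2.0 kcal/mol off the value at B3LYP-D3(BJ)/def2-SVP, and the result estimates that step's reaction energy at ωB97M-V/def2-TZVP, usually to within 0.8 kcal/mol, as far as that span reaches from the median; the margin is on the shift between the two levels alone, not on how accurate either level is. For this step the rule yields -47.8 kcal/mol less 2.0 kcal/mol, that is -49.8 kcal/mol; the value computed at ωB97M-V/def2-TZVP is -49.6 kcal/mol, 0.2 kcal/mol away, inside the margin.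

How often such an estimate holds was counted on some computed cases of the class; for further cases it may hold less often.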